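`[Pd:1]([Cl:4])([CH2:6][CH2:5]c1nc2c([nH]1)cc(Br)c(Br)c2)<-[P:3](C)(C(C)(C)C)C(C)(C)C`

Next to Pd1 we find Cl4, P3 with its alkyl groups, and C6, the end of a chain. C5, the next carbon along, carries H5 and a benzimidazole whose benzene ring holds a pair of bromines. Let us put the whole step on the board: `[Pd:1]([Cl:4])([CH2:6][CH2:5]c1nc2c([nH]1)cc(Br)c(Br)c2)<-[P:3](C)(C(C)(C)C)C(C)(C)C>>[PdH:1]<-1([Cl:4])(<-[P:3](C)(C(C)(C)C)C(C)(C)C)<-[CH:5](c2[nH]c3cc(Br)c(Br)cc3n2)=[CH2:6]1`. In kind, the step is a beta-hydride elimination at palladium. The ligands on Pd1 at the start include di-tert-butylmethylphosphine and chloride. Both energies and geometries stem from a neural network potential named OrbMol v2. We read the drawing first, with a note on its symbols. An arrow shows a ligand atom that lends electrons to the metal, and neighbouring carbons with arrows are held side-on as one unit. In the drawing Pd1-H5 forms while C5-H5 breaks; C5 joins Pd1 as part of the bound alkene. The benzimidazole carries the same rings and bromines on both sides of the step, and its ring nitrogen keeps its hydrogen. Where does H5 sit before it leaves C5? Which groups face each other across Pd1, and do they stay in place? At the start H5 and C5 are held by Pd1 in an agostic contact, which the drawing does not show. At the start C6 stands across Pd1 from P3, at the end the former H5 from Cl4, and no rearranged form was examined. How far along is the hydrogen at the top? We take the moving atom first, on its way from C5 over to Pd1. C5-H5 runs from 1.22 Å at the outset to 1.60 Å at the top. Pd1-H5 is 1.56 Å at the top and 1.54 Å at the finish. The angle C5-H5-Pd1 passes from 89° at the top to 68° at the finish. What happens to the carbons that stay on the metal, and to the bond between them? At the outset Pd1-C5 is 2.26 Å, at the top 2.21 Å. Pd1-C6 passes from 2.02 Å at the outset to 2.12 Å at the top and to 2.34 Å at the finish. At the outset C6-C5 is 1.47 Å, at the top 1.41 Å, at the finish 1.35 Å. Then we check the remaining ligands. Pd1-P3 passes from 2.38 Å at the outset to 2.32 Å at the top and to 2.26 Å at the finish. Pd1-Cl4 passes from 2.32 Å through 2.36 Å at the top to 2.40 Å. How much energy does the passage cost, and does the finish lie below the start? OrbMol v2 approximates ωB97M-V/def2-TZVPD; a small network trained at this level on like steps corrected the electronic energies. With the shapes on the board, we turn to the energies. Barriers start from the first minimum, in gas-phase electronic energy, unless said otherwise. We find a climb of 2.2 kcal/mol in electronic energy to the saddle point, and we write beside it a free energy barrier of 1.3 kcal/mol at 298 K and one atmosphere (Grimme's treatment of low modes). A single initial conformer lies behind the barrier. Counted from the start, the final form is 6.4 kcal/mol lower in electronic energy, and the free energy of the step at 298 K comes to -6.7 kcal/mol. We put a note beside these energies on the board. In one direction, forward or back, the barrier lies near the method's error. Thermal terms were taken from the potential without the correction. Zero-point energy is missing from the electronic energies, and a hydrogen moves in this step. The remaining steps of the cycle were left out.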